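`CO[C@@H:2]([O:9][CH:5]=[CH2:8])[CH:7]=[CH2:4]`

Student: If I swap the methoxy group on C2 of this allyl vinyl ether for a phenyl group, what happens to the barrier and to the transition state?

Tutor: Begin with what both reactions share. In each, C2 carries the ether oxygen O9, a vinyl group made of C7 and C4, and the group that is varied. O9 in turn carries a second vinyl group made of C5 and C8. The methoxy member is `C=CO[C@@H](C=C)OC` and its labelled reaction is `CO[C@@H:2]([O:9][CH:5]=[CH2:8])[CH:7]=[CH2:4]>>CO/[CH:2]=[CH:7]/[CH2:4][CH2:8][CH:5]=[O:9]`. The phenyl member is `[CH2:8]=[CH:5][O:9][C@@H:2]([CH:7]=[CH2:4])c1ccccc1`, and its atoms bear the very same labels. In both, C8-C4 forms and O9-C2 breaks, and the six reacting atoms make up a ring in a chair shape at the transition state. The products are `CO/C=C/CCC=O` and `O=CCC/C=C/c1ccccc1`, each an aldehyde with a new double bond next to the varied group.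

Now the one change. The varied group sits directly on C2, an atom that gives up a bond in this step. How high is each barrier? How far has each bond come at the saddle point, and what charge does C2 carry there?

For the energies a convention is needed: what follows is electronic energy at M06-2X/def2-TZVP on geometries from B3LYP-D3(BJ)/def2-SVP in the gas phase wherever nothing else is named, with each barrier counted from the reactant at its lowest located minimum. At this level, the barrier of the methoxy member and that of the phenyl member lie 0.4 kcal/mol apart, which counts as about the same.

Turn next to the transition states, with one more convention: the charges are IAO charges and the bond orders are of Wiberg's kind, in the IAO basis, at B3LYP-D3(BJ)/def2-SVP. The group stands on C2. O9-C2 is the bond to ask about at the start. For the methoxy member the calculation gives that O9-C2 stands at 62% of its change in bond order at the transition state of the methoxy member, and O9-C2 is further along than C8-C4 at the transition state of the methoxy member. For the phenyl member, O9-C2 stands at 57% of its change in bond order at the transition state of the phenyl member, and O9-C2 is further along than C8-C4 at the transition state of the phenyl member.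

What of the charges at the two ends of that bond? On the carbon end, the calculation gives that the charge on C2 at the transition state of the methoxy member, 0.21 e, is more positive than that at the transition state of the phenyl member, 0.02 e. On the oxygen end, the charge on O9 at the transition state of the phenyl member, -0.43 e, is more positive than that at the transition state of the methoxy member, -0.48 e.

Then the other side of the ring, where the new carbon-carbon bond closes. At this level, the two members are about the same in the share of its change in bond order that C8-C4 has made and the charge on C4, all at the transition state. For the vinyl ether terminus, the charge on C8 at the transition state of the phenyl member, -0.32 e, is more positive than that at the transition state of the methoxy member, -0.35 e. As for the place of the saddle point along the path, the transition state is central in both members.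

Where does the step end? The calculation gives that the reaction energy in electronic energy between the separate, relaxed molecules of the two sides at M06-2X/def2-TZVP//B3LYP-D3(BJ)/def2-SVP in the gas phase for the methoxy member, -14.2 kcal/mol, is higher than that for the phenyl member, -18.1 kcal/mol.

Finally, look at the barriers once again at the level of the geometries themselves, where the barrier at B3LYP-D3(BJ)/def2-SVP for the phenyl member, 24.5 kcal/mol, and that for the methoxy member, 24.0 kcal/mol, are about the same.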